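The forecaster thought first of a six-carbon diene passing its central single bond from one side of the chain to the other. The structures allow that reading. The starting material is `FC(F)(F)[C:6]([CH2:9][CH2:8][CH:1]=[CH2:3])=[CH2:5]` and what comes out is `FC(F)(F)[C:6](=[CH2:9])[CH2:5][CH2:3][CH:1]=[CH2:8]`. In the drawing C8-C9 breaks and C3-C5 forms. C3-C1 drops to a single bond and C6-C5 drops to a single bond. C1-C8 rises to a double bond and C9-C6 rises to a double bond. The six reacting carbons form a ring at the transition state, and its shape is a chair. The trifluoromethyl group stands on C6, which is joined to both C5 and C9.

Without labels the two structures are the same compound. The forecaster reasoned that the two ends of the path should therefore lie at equal energy. It reasoned that the transition state would then stand midway between them. The forecaster argued that a group on C6 could not push the saddle point toward one partial bond or the other, since C6 is a neighbour of one end of each. The two partial bonds were therefore expected to have equal lengths.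

For the size of those lengths the forecaster pictured some radical character building up on C6 at the saddle point. The forecaster mistakenly held that the trifluoromethyl group would steady such a centre through its inductive pull, which if anything slightly destabilises a carbon radical, and also held that the group would weaken the neighbouring double bond somewhat. From this the partial bonds were expected to be a little tighter than in the bare diene. The barrier was expected to lie a bit below that of the parent for the same reason.

Now the calculation, geometry before energy. At the saddle point it gives lengths of 1.91 Å for C3-C5 and 1.91 Å for C8-C9 at the transition state. For scale, the bond that is given up begins with a C8-C9 distance of 1.55 Å at the reactant end of the path, and the new one ends with a C3-C5 distance of 1.55 Å at the product end of the path. A word on definitions is needed here: bond orders are Wiberg bond orders in the IAO basis and charges are IAO charges, at B3LYP-D3(BJ)/def2-SVP. The calculation then gives a C3-C5 bond order of 0.58 at the transition state and a C8-C9 bond order of 0.58. On the side of the ring that carries the trifluoromethyl group it gives a C9-C6 bond order of 1.34 and a C6-C5 bond order of 1.34. On the other side it gives a C1-C8 bond order of 1.38 and a C3-C1 bond order of 1.38. Counted as progress, the two forming and breaking bonds have made 50% of their change in bond order on average. As for the course of the change, along the path the bonds change in one stage.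

The energies need their convention stated once: what follows is electronic energy with zero-point energy at ωB97M-V/def2-TZVP on geometries from B3LYP-D3(BJ)/def2-SVP in the gas phase wherever nothing else is named, with each barrier counted from the minimum at the reactant end of the path. Between the two ends the calculation gives a reaction energy of 0.0 kcal/mol in electronic energy with zero-point energy between the minima at the two ends of the path at ωB97M-V/def2-TZVP//B3LYP-D3(BJ)/def2-SVP in the gas phase. The climb to the chair comes out as a barrier of 33.6 kcal/mol in electronic energy with zero-point energy above the minimum at the reactant end of the path at ωB97M-V/def2-TZVP//B3LYP-D3(BJ)/def2-SVP in the gas phase.

That leaves the guesses, one at a time. On where the saddle point lies, the blind forecast that the transition state would be central holds: the saddle point is central. On the new bond, the blind forecast of 1.95 Å for C3-C5 at the transition state came out 0.04 Å too long, which counts as a hit. On the bond being given up, the forecast of 1.95 Å for C8-C9 came out 0.04 Å too long, which counts as a hit. On the height of the climb, the blind forecast of 32.0 kcal/mol for the barrier in electronic energy with zero-point energy above the minimum at the reactant end of the path at ωB97M-V/def2-TZVP//B3LYP-D3(BJ)/def2-SVP in the gas phase came out 1.6 kcal/mol too low, which counts as a hit.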